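In `C[C:4]([CH3:9])=[C:2](C)[N-:1][N+:5]#[C:6]c1ccccc1>>C[C:4](=[CH2:9])/[C:2](C)=[N:1]\[N:5]=[CH:6]\c1ccccc1` the bond to be made is H9-C6 and the bond to be broken is H9-C9.

As drawn, from left to right, this step is a [1,6] shift of hydrogen from a methyl group, cis to the dipole on the far carbon of the vinyl group, to the nitrile carbon of an N-vinyl nitrile imine, giving an azine. This shift is one of two rival steps of this nitrile imine, and this calculation does not show it to beat the other, ring closure to a 4H-pyrazole.

On the left stands the nitrile imine. C6 carries a phenyl group and no hydrogen, and it is triply bonded to N5, which bears the positive charge. N5 is singly bonded to N1, which bears the negative charge. N1 is bonded to C2 of the vinyl group. C2 also carries a methyl group and is doubly bonded to C4. C4 carries two methyl groups, and the one cis to the dipole has C9 as its carbon, which holds H9 and two further hydrogens.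

On the right stands the azine, with no formal charges. H9 has passed to C6, which holds the former H9 and the phenyl group. N5-C6 is a double bond in the azine, where the nitrile imine has a triple bond. C2-N1 rises to a double bond. C4-C2 drops to a single bond. C9-C4 rises to a double bond, and C9 is a methylene end with two hydrogens. C4 carries the other methyl group.

Electronic energies in the gas phase are used throughout; by reaction energy is meant the difference between the reactant and the product, each at its lowest located minimum; the two levels differ in how the energy is computed, not in the structures: the geometries are those of B3LYP-D3(BJ)/def2-SVP. This step's reaction energy reads -21.2 kcal/mol at B3LYP-D3(BJ)/def2-SVP and -29.3 kcal/mol at ωB97M-V/def2-TZVP: the reaction energy shifts by -8.1 kcal/mol. Over 99 counted steps of this class, the median shift is -7.2 kcal/mol and eight of ten fall between -8.6 kcal/mol and -5.9 kcal/mol; this step is among those counted and lies inside that span. For a further step in this class, take 7.2 kcal/mol off its reaction energy at B3LYP-D3(BJ)/def2-SVP to estimate the one at ωB97M-V/def2-TZVP, usually to within 1.4 kcal/mol, that span's farthest reach from its median; such a margin covers the move from one level to the other and says nothing of the error left at the second. For this step the rule yields -21.2 kcal/mol less 7.2 kcal/mol, that is -28.4 kcal/mol; the value computed at ωB97M-V/def2-TZVP is -29.3 kcal/mol, a gap of 0.9 kcal/mol, inside the margin; the rule aside, 8.1 kcal/mol separates the value at B3LYP-D3(BJ)/def2-SVP from the value at ωB97M-V/def2-TZVP.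

How often such an estimate holds was counted on some computed cases of the class; for further cases it may hold less often.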